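Student: Which bonds change in this step, and how far is its barrier corrected?

Tutor: Start with the drawing, `[H]/N=[C:8](\C)[NH:2]/[C:1](C)=[CH:6]/C>>[H]/N=[C:8](\C)[CH:6](C)/[C:1](C)=[N:2]/[H]`. C8 carries a methyl group and a double bond to a nitrogen that bears one hydrogen, and its third bond goes to N2. N2 bears a hydrogen of its own and links C8 to C1. C1 carries a methyl group and a double bond to C6, and C6 bears one hydrogen and one methyl group. In this step a carbon-carbon bond forms, a carbon-nitrogen bond breaks, a carbon-nitrogen single bond becomes a double bond and a carbon-carbon double bond becomes a single bond; the steps of its class, steps that start from one molecule, taken from two public data sets and computed anew, all share this pattern of bonds between the same elements. For the class it counts which bonds change and which of them share an atom, nothing else in the molecule; no member has more than 10 non-hydrogen atoms.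

Now take the change atom by atom. The reactant is an open chain, and C6 is the atom that takes up the new bond: C8-C6 forms, and C8 gains a carbon neighbour in place of N2. N2-C8 breaks, which leaves N2 bonded to C1 and its hydrogen. N2-C1 rises to a double bond, and C1-C6 drops to a single bond. At the saddle point the reacting atoms C8, N2, C1 and C6 form a ring of four atoms. The product is `[H]/N=[C:8](\C)[CH:6](C)/[C:1](C)=[N:2]/[H]`. What is new in it is the C8-C6 bond: C6 now bears a hydrogen, a methyl group, C8 and C1, and it stands between two carbons, each with a double bond to a nitrogen that bears one hydrogen.

Both barriers count from the minimum at the reactant end of the path, at B3LYP-D3(BJ)/def2-SVP, with geometries and harmonic frequencies of that level, as an ideal gas at 298.15 K and 1 atm; in this class one molecule passes through the saddle point. From electronic to Gibbs free energy a barrier adds three changes: zero-point energy, thermal enthalpy, and entropy times minus the temperature. -1.5 kcal/mol: that is the correction of this step, whose barrier is 62.5 kcal/mol in electronic energy and 61.0 kcal/mol in free energy. -1.7 kcal/mol is the median correction over 194 of the class's steps, and -3.4 kcal/mol to -0.6 kcal/mol holds four in five of them; the step told here lies inside that range. The rule to carry over: electronic barrier less 1.7 kcal/mol gives the barrier in free energy, within 1.7 kcal/mol for at least four in five counted steps. What the median correction gives here, 60.8 kcal/mol, misses the computed 61.0 kcal/mol by 0.2 kcal/mol: inside the margin.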